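What energy does this reaction demand: `C1(=N/NC(=O)c2ccc(cc2)S(N)(=O)=O)/C(=O)N(c2ccccc21)C[CH:2]=[CH2:9].Fc1ccc([C:4]#[N+:5][O-:8])cc1>>c1cc(S(=O)(=O)N)ccc1C(=O)N/N=C1\C(=O)N(c2ccccc12)C[C@H:2]1[O:8][N:5]=[C:4](c2ccc(cc2)F)[CH2:9]1`?

As drawn, the step is a cycloaddition of a nitrile oxide to a terminal alkene.

Which atoms have to join? On the substrate, C2 and C9 are the two alkene carbons. C9 is the terminal methylene carbon, and C2 carries the methylene group that ties it to the ring nitrogen. The acyl hydrazone and sulfonamide groups lie beyond that nitrogen and are drawn unchanged on both sides. On the fluorophenyl nitrile oxide, C4 bears the fluorophenyl ring and is triply bonded to N5, which carries O8.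

Which ends pair up? The drawing settles this: C9-C4 forms and C2-O8 forms. The product holds a new five-membered ring.

What happens to the bonds inside each partner? In the product, C9-C2 is a single bond and C4-N5 is drawn as a double bond. Here the open questions are how long the new bonds are at the saddle point, and how much bonding each one has there. Both energies and geometries are those of the neural network potential OrbMol v2. The potential was trained to match ωB97M-V with def2-TZVPD. A small network trained on similar steps at the potential's target DFT level corrected both geometries and energies.

The saddle point shows 2.16 Å for C9-C4 and 2.24 Å for C2-O8 at the saddle point. The finished bonds have C9-C4 at 1.51 Å at the end of the path and C2-O8 measuring 1.44 Å at the path's end.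

How much bonding do those distances carry? In what follows, Wiberg bond orders and charges stem from GFN2-xTB. The computation yields a bond order of 0.28 for C9-C4 at the saddle point and a bond order of 0.21 for C2-O8.

And the bonds within the partners? The same picture holds a bond order of 1.67 for C9-C2, a bond order of 2.05 for C4-N5 and a bond order of 1.39 for N5-O8.

Which partner gives electrons to the other? In the calculation, the substrate has given up electron density at the saddle point, and the fluorophenyl nitrile oxide has taken up electron density at the saddle point.

Now to the opening question. Here barriers are counted from the two partners' complex, in gas-phase electronic energy.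

The step requires a barrier that comes to 20.2 kcal/mol. The barrier starts from a single conformer and arrangement of the partners, and a lower one is not ruled out.

On the product side stands a -38.9 kcal/mol reaction energy, between the minima at either end.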